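Look at the two molecules with me before any energy comes up. The first, `[CH:2]#[N+:6][O-:8]`, is a chain of three heavy atoms: C2 carries one hydrogen, N6 carries the formal positive charge and O8 the formal negative one. The second, `COC(=O)[C:9](Br)=[CH2:4]`, is an alkene. C9 bears a bromine and a methyl ester group, while C4 is a plain methylene end. What has to happen to reach `COC(=O)[C@:9]1(Br)[CH:2]=[N:6][O:8][CH2:4]1`? C2-C9 forms and O8-C4 forms, so a ring closes. At the saddle point the reacting atoms form a ring of five atoms, with the ester carbonyl group s-cis to the C9-C4 double bond. C9-C4 drops to a single bond, and C2-N6 drops from a triple to a double bond.

Now you ask me: how high is the barrier? I have to ask back: in which kind of energy, and counted from where? Here is the convention: barriers are counted from the separated molecules; unless something else is named they are given in electronic energy, in the gas phase, at ωB97M-V/def2-TZVP//B3LYP-D3(BJ)/def2-SVP. On that footing the saddle point stands behind a 14.5 kcal/mol barrier in electronic energy above the separated molecules at ωB97M-V/def2-TZVP//B3LYP-D3(BJ)/def2-SVP in the gas phase.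

Walk with me through the kinds of energy. What does the zero-point energy do? You find that going from electronic energy to electronic energy with zero-point energy at B3LYP-D3(BJ)/def2-SVP in the gas phase raises the barrier, counted from the separated molecules, by 1.3 kcal/mol. And the enthalpy? Here going from electronic energy to enthalpy at B3LYP-D3(BJ)/def2-SVP in the gas phase moves the barrier, counted from the separated molecules, by 0.3 kcal/mol, which counts as about the same. The next stop is the free energy, where going from electronic energy to free energy (harmonic, 1 atm) at B3LYP-D3(BJ)/def2-SVP in the gas phase raises the barrier, counted from the separated molecules, by 12.5 kcal/mol. Does the treatment of the low modes matter? With it, going from electronic energy to free energy (low modes after Grimme, 1 atm) at B3LYP-D3(BJ)/def2-SVP in the gas phase raises the barrier, counted from the separated molecules, by 12.8 kcal/mol. Then comes the standard state. For dissolved species the standard state is an agreed reference concentration at which every species is counted, where a gas is counted at an agreed reference pressure. With the low modes treated and that reference concentration, the calculation gives a 25.4 kcal/mol barrier in free energy (low modes after Grimme, 1 M) above the separated molecules at ωB97M-V/def2-TZVP//B3LYP-D3(BJ)/def2-SVP in the gas phase.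

Now the other question: from where do you count? The two partners can form a complex on the way to the saddle point, and that complex is a starting point of its own. From it the climb comes out as an 18.0 kcal/mol barrier in electronic energy above the complex of the two partners at ωB97M-V/def2-TZVP//B3LYP-D3(BJ)/def2-SVP in the gas phase. How far apart do the two zeros lie at the level of the geometry? There, counted from the complex of the two partners the barrier in electronic energy at B3LYP-D3(BJ)/def2-SVP in the gas phase is 5.2 kcal/mol higher than counted from the separated molecules. One caution: in a basis of this size each partner borrows the other's basis functions once the two are close, which lowers the complex and the transition state by a few kcal/mol against the separated molecules (basis-set superposition).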